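Exam question: which bonds change in `CCO[C:6]1=[C:3](Cl)[C:1](=[O:7])[C:8](=[O:2])[O:10]1>>CCO[C:6]([C:3](Cl)=[C:1]=[O:7])=[O:10].[C-:8]#[O+:2]`, and what stands on each side of it?

The bonds that have to break are O10-C8 and C8-C1, the two single bonds that hold C8 in the ring. As drawn, from left to right, this step is a loss of carbon monoxide from a furan-2,3-dione to an alpha-oxoketene.

The reactant `CCO[C:6]1=[C:3](Cl)[C:1](=[O:7])[C:8](=[O:2])[O:10]1` is a five-membered ring with one oxygen in it. C8 carries the carbonyl oxygen O2, and its neighbour C1 carries the carbonyl oxygen O7. The ethoxy group stands on C6 and the chlorine on C3, the two carbons of the ring's double bond.

The product side holds two molecules, and no bond forms between atoms that were apart in the reactant: what is new there is a change of order between atoms already joined. One molecule is carbon monoxide, `[C-:8]#[O+:2]`, made of C8 and O2. C8-O2 rises to a triple bond, and the drawing gives C8 a formal negative charge and O2 a formal positive one. The other molecule is the open-chain alpha-oxoketene `CCO[C:6](=[O:10])[C:3](Cl)=[C:1]=[O:7]`. In it, O10-C6 rises to a double bond, and C6 becomes the carbonyl carbon of an ester group. C3-C6 drops to a single bond. C1-C3 rises to a double bond, and C3, C1 and O7 make up the ketene unit, with C1 doubly bonded on both sides.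

Energies, geometries and harmonic frequencies alike come from B3LYP-D3(BJ)/def2-SVP, gas phase; the class is one in which one molecule becomes two; both reaction energies are taken between the separate, relaxed molecules of the two sides, the reactant side's energy being taken off the product side's. The correction of this step is -3.8 kcal/mol: its reaction energy is 13.4 kcal/mol in electronic energy and 9.6 kcal/mol with zero-point energy. Zero-point energy is what vibrations hold even at absolute zero; where one molecule splits, some of its vibrations turn into translation and rotation of the two parts, which takes from the product side's zero-point energy. Over 8,144 computed steps of every class in which one molecule becomes two (up to 24 non-hydrogen atoms), the median of the corrections is -3.8 kcal/mol and four in five fall between -5.0 kcal/mol and -2.4 kcal/mol; a step of an unknown class can go by this: take 3.8 kcal/mol off its electronic reaction energy, give or take 1.4 kcal/mol. Set apart as this class, 350 counted steps show a median correction of -4.3 kcal/mol, with -4.5 kcal/mol to -3.9 kcal/mol for four in five; this step's own correction lies over that range. On a further step of the class the estimate of the reaction energy with zero-point energy is its electronic reaction energy less 4.3 kcal/mol, give or take 0.4 kcal/mol, that range's farthest reach from its median; the margins told here describe the correction's spread, not the reaction energy's accuracy. For this step the coarser estimate, 9.6 kcal/mol, meets the computed value to the tenth. The class's rule, worked likewise: 13.4 kcal/mol less 4.3 kcal/mol gives 9.1 kcal/mol, 0.5 kcal/mol from the computed 9.6 kcal/mol, outside the class's margin of 0.4 kcal/mol; the nearer estimate is the coarser one.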